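The bonds that have to be made and broken all stand in the drawn reaction: `CC(=O)c1ccc([C@H:4]2[CH:8]=[CH:3][CH2:2][O:6][S@@:9]2=O)cc1>>CC(=O)c1ccc(/[CH:4]=[CH:8]/[CH:3]=[CH2:2])cc1.O=[S:9]=[O:6]`. The step drawn here, read from left to right, is a retro-hetero-Diels-Alder loss of sulfur dioxide from a sultine to a diene.

The two bonds that break are C4-S9 and C2-O6, and both belong to the sulfur-containing ring of the reactant. That ring has six atoms: C4, C8, C3, C2, O6 and S9. C4 is a carbon bonded to sulfur S9, and it carries one hydrogen and an aryl group. C8 and C3 share the ring's one carbon-carbon double bond. C2 is a methylene carbon, bonded to C3 on one side and to the ring oxygen O6 on the other. O6 links C2 to S9, and S9 carries another oxygen outside the ring, drawn with a double bond. The aryl group on C4 is a benzene ring with an acetyl group in the para position, and it takes no part in the bond changes as drawn. C4 and S9 are both drawn as stereocentres.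

In the same step, C4-C8 rises to a double bond, C3-C2 rises to a double bond and C8-C3 drops to a single bond. This gives the open-chain diene `[CH2:2]=[CH:3]/[CH:8]=[CH:4]/c1ccc(C(C)=O)cc1`, with a trans double bond at the aryl end and a methylene end at C2. O6-S9 rises to a double bond, and sulfur leaves with its two oxygens as `O=S=O`. At the saddle point the reacting atoms form a ring of six atoms, and the shape is exo.

Counted from the reactant at its lowest located minimum: electronic energies, gas phase, geometries from B3LYP-D3(BJ)/def2-SVP throughout. At M06-2X/def2-TZVP this step's barrier is 24.6 kcal/mol, at ωB97M-V/def2-TZVP 25.4 kcal/mol: a move by +0.8 kcal/mol. The class's own record, 82 steps computed alike: a median move of -0.1 kcal/mol, eight of ten from -0.9 kcal/mol to +0.4 kcal/mol: this step lies over the upper end of that span. A small median move, -0.1 kcal/mol: what counts on a next step of this class computed alike is the allowance, 0.8 kcal/mol around the barrier at M06-2X/def2-TZVP with the median added: it held in eight of ten or more of these steps. For this step the sum is 24.5 kcal/mol and the barrier at ωB97M-V/def2-TZVP 25.4 kcal/mol: 0.9 kcal/mol apart, outside the allowance; with nothing added the two barriers lie 0.8 kcal/mol apart; this step is one of the 82 steps counted.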